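Can you walk me through `CC[N+:6](=[CH2:5])[O-:4].CC(C)OC[C:7]#[CH:3]>>CC[N:6]1[CH2:5][CH:3]=[C:7](COC(C)C)[O:4]1`, from the two structures on the left to the ring on the right?

Start with the bonds. Two new bonds have to be made: C5-C3, which joins the methylene carbon of `[CH2:5]=[N+:6]([O-:4])CC` to the terminal alkyne carbon of `[CH:3]#[C:7]COC(C)C`, and O4-C7, which joins the oxygen on N6 to the inner alkyne carbon. No bond is drawn as broken outright. C5-N6 drops to a single bond, and C3-C7, drawn as a triple bond on the left, stands as a double bond on the right.

Now read the right-hand structure atom by atom. N6 is bonded to C5 and to O4, C5 to C3, C3 to C7, and C7 to O4. So a ring of five atoms closes. Each of the four atoms C5, C3, O4 and C7 takes part in a new bond, while N6 gains none. N6 still carries its ethyl group, and C7 still carries the side chain with the ether oxygen. C5 keeps two hydrogens and C3 keeps one.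

As drawn, from left to right, this step is a 1,3-dipolar cycloaddition of a nitrone to an alkyne.

That much anyone can read from the drawing. What it leaves open is how the energy runs between the two ends, and that takes a calculation. Two conventions come with the numbers: unless the sentence names something else, read every energy as electronic energy at B3LYP-D3(BJ)/def2-SVP in the gas phase and every barrier as measured from the complex of the two partners. Charges are IAO charges and bond orders are Wiberg bond orders in the IAO basis. The path runs in one stage.

Where on the path does the transition state lie? The transition state is reached at 39% of the stretch of the path in which the bonds change. Keep your eye on C5 with C3 and on O4 with C7 at that point: 39% into the stretch of the path in which the bonds change, the electronic energy at B3LYP-D3(BJ)/def2-SVP in the gas phase stands at 12.8 kcal/mol above the complex of the two partners; C5-C3 is 2.13 Å long (bond order 0.38), O4-C7 is 2.17 Å long (0.28).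

How high is the barrier? In the calculation, the climb comes out as a barrier of 12.8 kcal/mol at B3LYP-D3(BJ)/def2-SVP in the gas phase, in electronic energy, above the complex of the two partners. Beside it stands a barrier of 16.5 kcal/mol at ωB97M-V/def2-TZVP//B3LYP-D3(BJ)/def2-SVP in the gas phase, in electronic energy, above the complex of the two partners.

How far have the two forming bonds come at the transition state? Early or late is judged here by the bond orders: on average the two forming bonds have come 31% of their way at the transition state (early under 40%, late over 60%), which makes it early; the place on the way, in per cent of the stretch, is a second measure.

Then look again at C5-C3 and O4-C7, the two new bonds: 99% into the stretch of the path in which the bonds change, the electronic energy at B3LYP-D3(BJ)/def2-SVP in the gas phase stands at 32.6 kcal/mol below the complex of the two partners; C5-C3 is 1.54 Å long (bond order 0.99), O4-C7 is 1.45 Å long (0.98). At 99% of that stretch the path is not yet at its end: the energy there lies 12.3 kcal/mol above the minimum at the product end of the path. The calculation gives a reaction energy of -44.9 kcal/mol at B3LYP-D3(BJ)/def2-SVP in the gas phase, in electronic energy, between the minima at the two ends of the path.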